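`CC[C:7]#[N+:4][N-:8]c1ccccc1.OC[C:2]#[CH:9]`

What happens to the barrier and to the transition state when the group on C2 of the alkyne is hydroxymethyl in place of methyl?

In `CC[C:7]#[N+:4][N-:8]c1ccccc1.OC[C:2]#[CH:9]>>CC[c:7]1[n:4][n:8](-c2ccccc2)[c:2](CO)[cH:9]1`, C7 carries an ethyl group, N8 a phenyl ring, C9 a hydrogen and C2 the hydroxymethyl group. In the methyl member the alkyne is `[CH:9]#[C:2]C`, with a methyl group on C2. The change therefore sits on C2 itself, an atom that gains a bond. The hydroxyl sits on the carbon next to C2. Two bonds form, C7-C9 and N8-C2, and they close the ring. C7-N4 and C9-C2 are drawn as triple bonds in the reactants and as ring bonds in the product. The product `CCc1cc(CO)n(-c2ccccc2)n1` is a pyrazole, a five-membered ring.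

The forecaster reasoned that a methyl group would slightly raise the empty orbital of the alkyne. It reasoned that the hydroxymethyl group would pull that orbital down and improve the match with the occupied orbital of the dipole. The forecaster expected the hydroxyl hydrogen to reach N4 in the transition state, with no solvent to screen that contact. The forecaster concluded that the hydroxymethyl member would have the lower barrier and that these two effects would set the size of the gap.

The level is ωB97M-V/def2-TZVP//B3LYP-D3(BJ)/def2-SVP in the gas phase, the energies are given in electronic energy and a barrier is counted from the separated molecules, unless something else is named. The blind forecast that the hydroxymethyl member would have the lower barrier holds: the barrier in electronic energy above the separated molecules at ωB97M-V/def2-TZVP//B3LYP-D3(BJ)/def2-SVP in the gas phase for the methyl member, 7.4 kcal/mol, is higher than that for the hydroxymethyl member, 2.0 kcal/mol. On the size of the gap, the blind forecast of 1.5 kcal/mol for the gap by which the hydroxymethyl member would lie below the other, both barriers taken in electronic energy above the separated molecules at ωB97M-V/def2-TZVP//B3LYP-D3(BJ)/def2-SVP in the gas phase, came out 3.9 kcal/mol too small. In the calculation, the barrier in electronic energy above the separated molecules at ωB97M-V/def2-TZVP//B3LYP-D3(BJ)/def2-SVP in the gas phase of the hydroxymethyl member lies 5.4 kcal/mol below that of the methyl member.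

Now the two transition states, bond by bond. The bond to ask about next is N8-C2, the one that the substituted carbon forms. N8-C2 at the transition state of the hydroxymethyl member, 2.68 Å, is longer than that bond at the transition state of the methyl member, 2.62 Å. The other forming bond is C7-C9, at the carbon that carries a hydrogen. C7-C9 at the transition state of the hydroxymethyl member, 2.21 Å, is shorter than that bond at the transition state of the methyl member, 2.27 Å.

How far have these two bonds come? By bond order is meant the Wiberg bond order in the IAO basis, at B3LYP-D3(BJ)/def2-SVP. The two members are about the same in the share of its change in bond order that C7-C9 has made and the share of its change in bond order that N8-C2 has made, all at the transition state. The transition state is early in both members.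

Both members end in a pyrazole. At that end of the step, the reaction energy in electronic energy between the separate, relaxed molecules of the two sides at ωB97M-V/def2-TZVP//B3LYP-D3(BJ)/def2-SVP in the gas phase for the hydroxymethyl member, -110.2 kcal/mol, is lower than that for the methyl member, -106.8 kcal/mol.

Does the N8-C2 distance at the transition state go along with the barrier?

In this pair the lower barrier in electronic energy above the separated molecules at ωB97M-V/def2-TZVP//B3LYP-D3(BJ)/def2-SVP in the gas phase goes with the longer N8-C2 distance at the transition state.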